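Look at the board: `CO[C:6](=[O:1])[CH2:12][NH2:3]>>C[O+]=[C-:6][OH:1].[NH:3]=[CH2:12]` is the first reaction and `C1[C@H]2O[CH:10]=[N:5][C@@H]12>>C1[C@H]2[O+]=[C-:10][NH:5][C@@H]12` is the second reaction. They share no molecule, and you will see that they differ in many things. We take them one at a time and read the drawings.

Start with the first reaction. What goes in? One molecule, `CO[C:6](=[O:1])[CH2:12][NH2:3]`, the methyl ester of glycine. It is an open chain. The ester carbon C6 bears the methoxy group and the carbonyl oxygen O1. Next to C6 stands the methylene carbon C12, and C12 bears the amino nitrogen N3. H3 is one of the two hydrogens on N3. Which bonds change? H3 leaves the nitrogen and goes to the carbonyl oxygen: N3-H3 breaks, and O1-H3 forms. The carbon chain is cut: C6-C12 breaks. That makes one bond formed and two broken. Three further bonds change their order in the drawing. C6-O1 drops to a single bond, and C12-N3 rises to a double bond, as does the bond from C6 to the methoxy oxygen. Which atoms take part? O1, C6, C12, N3 and H3, and at the transition state the reacting atoms form a ring of five atoms. What is there at the end? Two molecules. One is `C[O+]=[C-:6][OH:1]`: C6 now holds the methoxy oxygen and a hydroxyl group and nothing else, and it is drawn with a formal negative charge next to a formal positive charge on the methoxy oxygen. The other is `[NH:3]=[CH2:12]`, an imine made of C12 and N3.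

How high is the barrier of this reaction? The conventions come next. All barriers here stand at ωB97M-V/def2-TZVP on geometries from B3LYP-D3(BJ)/def2-SVP in the gas phase; each barrier is counted from the minimum at the reactant end of the path. The frequencies at B3LYP-D3(BJ)/def2-SVP give the zero-point and thermal terms; the temperature is 298.15 K. For the first reaction, in kcal/mol: 69.7 in electronic energy, 66.1 with zero-point energy, 65.8 as an enthalpy, 66.7 as a free energy (harmonic, 1 atm), 66.4 as a free energy (low modes after Grimme, 1 M).

Now the second reaction. What goes in? Again one molecule, `C1[C@H]2O[CH:10]=[N:5][C@@H]12`. It is bicyclic: a ring of five atoms that holds one oxygen and one nitrogen shares an edge with a ring of three carbons. Between the ring oxygen and the nitrogen stands C10, which bears H10 and is joined to N5 by a double bond. Which bonds change? H10 moves from the carbon to the neighbouring nitrogen: C10-H10 breaks, and N5-H10 forms. C10-N5 drops to a single bond, and the bond from C10 to the ring oxygen rises to a double bond in the drawing. One bond forms and one breaks. At the transition state the reacting atoms C10, N5 and H10 form a ring of three atoms. What is there at the end? Still one molecule, `C1[C@H]2[O+]=[C-:10][NH:5][C@@H]12`. Both rings of the starting molecule are kept. N5 now bears a hydrogen, and C10 bears none: it holds the ring oxygen and N5 and nothing else, and it is drawn with a formal negative charge next to a formal positive charge on the ring oxygen. How high is this barrier? For the second reaction, in kcal/mol: 70.8 in electronic energy, 66.8 with zero-point energy, 66.9 as an enthalpy, 66.8 as a free energy (harmonic, 1 atm), 66.8 as a free energy (low modes after Grimme, 1 M).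

Put the two drawings side by side. Where are they alike? In each, one hydrogen moves from one atom to another within a single molecule. In each, the end shows a carbon with two bonded neighbours, both of them oxygen or nitrogen, drawn with a negative charge beside a positively charged oxygen. Where are they unlike? One starting molecule is an open chain with an ester and an amino group, the other is a pair of fused rings. In one the hydrogen leaves nitrogen and lands on oxygen, in the other it leaves carbon and lands on nitrogen. In one a carbon-carbon bond is cut, in the other the carbon skeleton stays whole. The rings of reacting atoms have five and three members.

On the count of molecules and on the hydrogen, the first reaction's one reactant molecule ends as two molecules, the second reaction's stays one; in both a hydrogen is among the atoms whose bonds form or break. What does the zero-point energy do to each barrier? In the calculation, adding zero-point energy moves the first reaction's barrier by -3.6 kcal/mol and the second's by -4.0 kcal/mol: about the same step in both. Next comes the step to the free energy: going from enthalpy to free energy (harmonic, 1 atm) moves the first reaction's barrier by +0.9 kcal/mol and the second reaction's by -0.1 kcal/mol: the first reaction's step is the higher by 1.0 kcal/mol. How do the two zero-point steps stand among other computed reactions? Set against reactions of its own kind, -3.6 kcal/mol is the first reaction's zero-point step; the 1,588 computed reactions in which one molecule ends as more have a median of -4.2 kcal/mol, with the first tenth at -6.1 kcal/mol and the last at -2.3 kcal/mol: it lies between the two tenths. In turn, the second reaction's zero-point step, -4.0 kcal/mol, lies below the first tenth of the 5,363 computed reactions in which one molecule stays one: median -2.2 kcal/mol, first and last tenth -3.9 kcal/mol and -0.9 kcal/mol. One thing is still open, the standard state. A move of the standard state from 1 atm to 1 M changes neither free-energy barrier: one species goes in and one saddle point comes out in each reaction. Now the gap between the two reactions: the first reaction's barrier less the second's is -1.1 kcal/mol in electronic energy and -0.4 kcal/mol in free energy (low modes after Grimme, 1 M): the gap moves by less than 1.0 kcal/mol. And among pairs of this kind, this pair's two zero-point steps are about the same; in 73 of 100 pairs of this kind the zero-point step is the lower for the reaction whose molecule ends as more.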